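Read from `Fc1c(F)c(F)c(-c2ccc[c:1]([N+:3]#[C-:7])c2)c(F)c1F>>Fc1c(F)c(F)c(-c2ccc[c:1]([C:7]#[N:3])c2)c(F)c1F`, the bonds to be made and broken are two: C1-C7 forms and C1-N3 breaks. The step drawn here, read from left to right, is a rearrangement of an isocyanide to a nitrile.

The reactant, `[C-:7]#[N+:3][c:1]1cccc(-c2c(F)c(F)c(F)c(F)c2F)c1`, is a biaryl: two six-membered carbon rings joined by a single carbon-carbon bond. One ring is a pentafluorophenyl group, with a fluorine atom on each of its five remaining carbons. The other ring carries four hydrogen atoms and one isocyano group, and that group stands meta to the bond between the rings. C1 is the ring carbon that bears the isocyano group. It is bonded to its two ring neighbours and to N3, and both of those neighbours bear hydrogen. One of those neighbours separates C1 from the carbon that carries the fluorinated ring. N3 has two bonded partners, C1 and C7, carries the formal positive charge and is joined to C7 by a triple bond. C7 is the terminal atom of the group: its one bonded partner is N3, and it carries the formal negative charge. The connectivity at the reacting atoms therefore runs from C1 through N3 to C7. The fluorinated ring holds no labelled atom, and none of its bonds changes. The bond between the two rings also stays as drawn. In the product, `[N:3]#[C:7][c:1]1cccc(-c2c(F)c(F)c(F)c(F)c2F)c1`, the new bond joins C1 to C7: C1 now bears a cyano group through its carbon, C7 keeps a triple bond to N3, N3 is the terminal atom, and neither carries a formal charge.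

Electronic energies in the gas phase, barriers from the reactant at its lowest located minimum; both levels on geometries from B3LYP-D3(BJ)/def2-SVP. 42.0 kcal/mol at B3LYP/def2-SVP, 42.3 kcal/mol at B3LYP-D3(BJ)/def2-SVP: this step's barrier moves by +0.3 kcal/mol between the two. Eight of ten of the 192 steps of its class computed alike show a move between -0.1 kcal/mol and +0.4 kcal/mol, with a median of +0.2 kcal/mol: this step lies inside that span. A small median move, +0.2 kcal/mol: on a next step of this class computed alike allow for 0.3 kcal/mol around the barrier at B3LYP/def2-SVP with the median added: so near the sum came to the barrier at B3LYP-D3(BJ)/def2-SVP in eight of ten or more of these steps. Held against this step: the sum, 42.2 kcal/mol, lies 0.1 kcal/mol from the barrier at B3LYP-D3(BJ)/def2-SVP, 42.3 kcal/mol: inside the allowance.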